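The frontier orbital energies of the two molecules in `Br[c:4]1[cH:8][cH:2]o[cH:6]1.CCC(=O)/[CH:7]=[CH:9]\C>>CCC(=O)[C@H:7]1[C@H:2]2O[C@H:6]([C:4](Br)=[CH:8]2)[C@H:9]1C` open this case. The step drawn here, read from left to right, is a Diels-Alder reaction. Partner A is `Br[c:4]1[cH:8][cH:2]o[cH:6]1`, which bears C2, C4, C6 and C8, and partner B is `C/[CH:9]=[CH:7]\C(=O)CC`, which bears C7 and C9. The calculation places the HOMO of partner A at -6.5 eV at B3LYP-D3(BJ)/def2-SVP and the LUMO of partner A at -0.2 eV at B3LYP-D3(BJ)/def2-SVP. For its counterpart it has the HOMO of partner B at -6.7 eV at B3LYP-D3(BJ)/def2-SVP and the LUMO of partner B at -1.5 eV at B3LYP-D3(BJ)/def2-SVP. Two pairings of filled and empty orbital are open here: which of them lies closer in energy? The gap from the HOMO of partner B to the LUMO of partner A at B3LYP-D3(BJ)/def2-SVP, 6.5 eV, is larger than the gap from the HOMO of partner A to the LUMO of partner B at B3LYP-D3(BJ)/def2-SVP, 5.0 eV.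

The structures set out the task. Two bonds must form, C2-C7 and C6-C9, joining C2 and C6, the ring carbons bonded to the ring oxygen, to the alkene carbons C7 and C9. C8-C4 rises to a double bond, while C2-C8 and C4-C6 drop to single bonds, and C7-C9 drops to a single bond as well. Bromine sits on C4, next to C6; the propanoyl group sits on C7, and a methyl group on C9. Do the two new bonds come along evenly at the transition state? How far has each come, and where between reactant and product does that point lie? Which partner gives up electrons, what does bending each partner cost, and how high is the barrier?

By bond order is meant the Wiberg bond order in the IAO basis, by charge the IAO charge, at B3LYP-D3(BJ)/def2-SVP. In the optimised structure of the exo saddle point, where the reacting atoms form a ring of six atoms, the calculation finds lengths of 2.36 Å for C2-C7 and 1.93 Å for C6-C9 at the transition state. The product end of the path has a C2-C7 distance of 1.57 Å at the product end of the path and a C6-C9 distance of 1.57 Å. At the transition state, C6-C9 is further along than C2-C7, and the bond order of C6-C9 at the transition state, 0.54, is larger than that of C2-C7, 0.31. Counted as progress, C2-C7 has covered 32% of the way to its product bond order at the transition state, and C6-C9 has covered 58% of the way to its product bond order. On average the two forming bonds stand at 45% of their change in bond order, and this is a central transition state. Along the path the bonds change in one stage. As for the electrons, partner A has given up 0.15 e of charge at the transition state, and partner B has taken up 0.15 e of charge at the transition state.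

For the energies, unless the sentence names something else, read every energy as electronic energy at ωB97M-V/def2-TZVP on geometries from B3LYP-D3(BJ)/def2-SVP in the gas phase and every barrier as measured from the separated molecules. As for the cost of bending each partner, the 21.5 kcal/mol of electronic energy to distort partner A, the 14.8 kcal/mol of electronic energy to distort partner B and the electronic interaction energy of -20.2 kcal/mol between them add up to the barrier of 16.1 kcal/mol in electronic energy above the separated molecules at B3LYP-D3(BJ)/def2-SVP in the gas phase. The calculation arrives at a barrier that comes to 19.4 kcal/mol in electronic energy above the separated molecules at ωB97M-V/def2-TZVP//B3LYP-D3(BJ)/def2-SVP in the gas phase. The step closes with a -14.7 kcal/mol reaction energy in electronic energy between the separate, relaxed molecules of the two sides at ωB97M-V/def2-TZVP//B3LYP-D3(BJ)/def2-SVP in the gas phase.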